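Which bonds have to be made and broken in the step `COC[C:3](=[O:4])[Si:2](C)(C)C>>COC[C:3][O:4][Si:2](C)(C)C`, and what stands on each side of it?

The step drawn here, read from left to right, is a 1,2-shift of silicon from carbon to oxygen in an acylsilane.

The bond Si2-O4 has to be made and the bond Si2-C3 has to be broken. C3-O4 drops to a single bond. The reactant is an acylsilane: C3 is a carbonyl carbon, double-bonded to O4, and its two further partners are Si2 and the methylene carbon of a methoxymethyl group. Si2 carries three methyl groups, and its fourth bond goes to C3. The product is a siloxycarbene: C3 is a neutral carbene carbon, bonded to that methylene carbon and to O4 and to nothing else, and it carries no hydrogen. O4 is singly bonded to C3 and to Si2, and it bears no formal charge. The ether oxygen of the methoxymethyl group stands one carbon away from C3.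

The energies are electronic, in the gas phase; a reaction energy is the difference between the reactant and the product, each at its lowest located minimum; the two levels differ in how the energy is computed, not in the structures: the geometries are those of B3LYP-D3(BJ)/def2-SVP. The reaction energy of this step is 31.5 kcal/mol at B3LYP-D3(BJ)/def2-SVP, 27.5 kcal/mol at B3LYP-D3(BJ)/def2-TZVP, a shift of -4.0 kcal/mol. Among the 105 steps counted for this class, shifts run from -4.2 kcal/mol to -3.3 kcal/mol in eight cases of ten, with a median of -3.7 kcal/mol; this step is among those counted and lies inside that span. Given a further step of the class, take 3.7 kcal/mol off its reaction energy at B3LYP-D3(BJ)/def2-SVP to estimate the one at B3LYP-D3(BJ)/def2-TZVP, give or take 0.5 kcal/mol (how far that span reaches from its median); such a margin covers the move from one level to the other and says nothing of the error left at the second. Worked on this step, 31.5 kcal/mol less 3.7 kcal/mol makes 27.8 kcal/mol, where B3LYP-D3(BJ)/def2-TZVP gives 27.5 kcal/mol; the difference, 0.3 kcal/mol, is inside the margin.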